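What do the drawn structures say, before any energy is trusted? In `C#[C:9][O:7][N:5]=[CH2:4]` the oxygen O7 stands between two groups. On one side it holds C9, a carbon of an ethynyl group whose other carbon carries the only alkyne hydrogen. On the other side it holds N5, which is doubly bonded to the methylene carbon C4. In `C#[C:9][N+:5]([O-:7])=[CH2:4]` the ethynyl carbon C9 sits on nitrogen. N5 bears a formal positive charge and O7 a formal negative one, and O7 has N5 as its only neighbour.

Which bonds have to change for that? O7-C9 breaks and N5-C9 forms, so the ethynyl group passes from oxygen to the neighbouring nitrogen. At the saddle point the three atoms N5, O7 and C9 form a ring, and C4 stands outside it.

A barrier is always a barrier at some level, and the convention has to be settled before a number is read. Here energies are given in electronic energy at B3LYP-D3(BJ)/def2-SVP in the gas phase, unless something else is named, and a barrier is counted from the minimum at the reactant end of the path. The saddle point and the minima on both sides were optimised at that level; the other levels are single points on those structures.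

What remains open? How far does the barrier of this migration differ when the dispersion term is left out? How far does it differ at a level with another functional and another basis set?

On the dispersion term: at B3LYP-D3(BJ)/def2-SVP, in electronic energy, the D3(BJ) dispersion term moves the barrier, counted from the minimum at the reactant end of the path, by 0.2 kcal/mol, which counts as about the same.

On the change of level: going from B3LYP-D3(BJ)/def2-SVP to ωB97M-V/def2-TZVP//B3LYP-D3(BJ)/def2-SVP, in electronic energy in the gas phase, moves the barrier, counted from the minimum at the reactant end of the path, by 0.7 kcal/mol, which counts as about the same.

How high, then, is the barrier itself at each of the three levels? With the shifts told, the values can stand side by side: keeping the structures of the saddle point and of the minima on both sides as B3LYP-D3(BJ)/def2-SVP gave them, the barrier in electronic energy above the minimum at the reactant end of the path in the gas phase is 60.6 kcal/mol at B3LYP-D3(BJ)/def2-SVP, 60.8 kcal/mol at B3LYP/def2-SVP and 61.3 kcal/mol at ωB97M-V/def2-TZVP.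

One question is left: where does the product lie relative to the reactant? At the geometry's own level the calculation finds a reaction energy of 8.3 kcal/mol in electronic energy between the minima at the two ends of the path at B3LYP-D3(BJ)/def2-SVP in the gas phase. Leaving out the dispersion term yields a reaction energy of 8.9 kcal/mol in electronic energy between the minima at the two ends of the path at B3LYP/def2-SVP//B3LYP-D3(BJ)/def2-SVP in the gas phase. The third level has a reaction energy of 10.8 kcal/mol in electronic energy between the minima at the two ends of the path at ωB97M-V/def2-TZVP//B3LYP-D3(BJ)/def2-SVP in the gas phase.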